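In `CC(=O)[C:1]([CH:3]=[CH2:6])=[CH2:5].COC(=O)C[CH:7]=[O:9]>>COC(=O)C[C@@H:7]1[CH2:6][CH:3]=[C:1](C(C)=O)[CH2:5][O:9]1`, an acetyl group sits on C1, the carbon that also carries the methylene end C5 and the vinyl carbon C3, whose neighbour is the methylene end C6. On the other partner, the ester group sits on the methylene next to the aldehyde carbon C7, which is double-bonded to O9.

The step drawn here, read from left to right, is a hetero-Diels-Alder reaction of a diene with a heterodienophile.

C6-C7 forms and C5-O9 forms, and these close a ring of six atoms. C1-C5 drops to a single bond, C6-C3 drops to a single bond, C7-O9 drops to a single bond, and C3-C1 rises to a double bond.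

From the structures alone, one would expect the ester group to make the aldehyde a better electrophile. The forecaster reasoned that the acetyl group would leave the diene electron-poor too. The orbital match should then be less than ideal. The forecaster judged the uncatalysed gas-phase step to be demanding. For the energy of the whole reaction, the forecaster reasoned that a strong carbonyl pi bond would be given up. The gain should then be smaller than with carbon partners alone. The forecaster expected the acetyl group to help a little by staying conjugated with the new double bond. The reaction should still run moderately downhill.

The setting, unless another is named: electronic energy, ωB97M-V/def2-TZVP//B3LYP-D3(BJ)/def2-SVP, the gas phase, with a barrier measured from the separated molecules.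

For this saddle point, the calculation gives a barrier of 18.4 kcal/mol at ωB97M-V/def2-TZVP//B3LYP-D3(BJ)/def2-SVP in the gas phase, in electronic energy, above the separated molecules. As for the height of the climb, the blind forecast of 27.5 kcal/mol for the barrier in electronic energy above the separated molecules at ωB97M-V/def2-TZVP//B3LYP-D3(BJ)/def2-SVP in the gas phase lies 9.1 kcal/mol over the calculated value.

The same saddle point can be quoted in other kinds of energy. Zero-point energy comes in with a barrier of 20.9 kcal/mol at ωB97M-V/def2-TZVP//B3LYP-D3(BJ)/def2-SVP in the gas phase, in electronic energy with zero-point energy, above the separated molecules. Enthalpy brings a barrier of 19.8 kcal/mol at ωB97M-V/def2-TZVP//B3LYP-D3(BJ)/def2-SVP in the gas phase, in enthalpy, above the separated molecules.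

The free energy of activation is the free-energy difference between the saddle point and the starting point, the quantity that governs the rate of a step.

Its harmonic form shows a barrier of 35.3 kcal/mol at ωB97M-V/def2-TZVP//B3LYP-D3(BJ)/def2-SVP in the gas phase, in free energy (harmonic, 1 atm), above the separated molecules. Treating the low modes after Grimme gives a barrier of 35.6 kcal/mol at ωB97M-V/def2-TZVP//B3LYP-D3(BJ)/def2-SVP in the gas phase, in free energy (low modes after Grimme, 1 atm), above the separated molecules. The standard state is the remaining choice, with a barrier of 33.4 kcal/mol at ωB97M-V/def2-TZVP//B3LYP-D3(BJ)/def2-SVP in the gas phase, in free energy (harmonic, 1 M), above the separated molecules in the harmonic form and a barrier of 33.7 kcal/mol at ωB97M-V/def2-TZVP//B3LYP-D3(BJ)/def2-SVP in the gas phase, in free energy (low modes after Grimme, 1 M), above the separated molecules in the Grimme form.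

The count can also begin elsewhere, because the two partners form a complex at the reactant end of the path. From there, the saddle point stands at a barrier of 26.6 kcal/mol at ωB97M-V/def2-TZVP//B3LYP-D3(BJ)/def2-SVP in the gas phase, in electronic energy, above the complex of the two partners. The Grimme free energy has a barrier of 30.2 kcal/mol at ωB97M-V/def2-TZVP//B3LYP-D3(BJ)/def2-SVP in the gas phase, in free energy (low modes after Grimme, 1 atm), above the complex of the two partners.

Now for where the step leads. The path has a -19.3 kcal/mol reaction energy at ωB97M-V/def2-TZVP//B3LYP-D3(BJ)/def2-SVP in the gas phase, in electronic energy, between the minima at the two ends of the path. The geometry method gives a -18.1 kcal/mol reaction energy at B3LYP-D3(BJ)/def2-SVP in the gas phase, in electronic energy, between the minima at the two ends of the path. The reaction shows a -34.9 kcal/mol reaction energy at ωB97M-V/def2-TZVP//B3LYP-D3(BJ)/def2-SVP in the gas phase, in electronic energy, between the separate, relaxed molecules of the two sides.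

The blind forecast of -19.0 kcal/mol for the reaction energy in electronic energy between the separate, relaxed molecules of the two sides at ωB97M-V/def2-TZVP//B3LYP-D3(BJ)/def2-SVP in the gas phase lies 15.9 kcal/mol over the calculated value.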